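`C/[CH:5]=[CH:2]/[CH:4]=[CH2:8].C1CC([CH:3]=[O:6])C1`

C5 of the diene carries a methyl group and C8 is its methylene end, while C3 of the aldehyde carries a cyclobutyl ring and O6 is the carbonyl oxygen. The reaction as drawn is `C/[CH:5]=[CH:2]/[CH:4]=[CH2:8].C1CC([CH:3]=[O:6])C1>>C[C@@H:5]1[CH:2]=[CH:4][CH2:8][C@@H:3](C2CCC2)[O:6]1`.

The step drawn here, read from left to right, is a hetero-Diels-Alder reaction of a diene with a heterodienophile.

C8-C3 forms, C5-O6 forms, C3-O6 drops to a single bond, C2-C5 drops to a single bond, C8-C4 drops to a single bond, and C4-C2 rises to a double bond. The product is a six-membered ring holding O6, with the methyl group on C5 and the cyclobutyl ring on C3. At the transition state the reacting atoms form a ring of six atoms, and the path is exo for the cyclobutyl group.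

From the structures one would expect a carbonyl partner to be poorer than an alkene. The forecaster reasoned that the carbon-oxygen double bond is strong and polar, and that its low-lying empty orbital would match a hydrocarbon diene poorly without a Lewis acid. The barrier should therefore exceed that of a carbon-carbon dienophile of similar substitution. The forecaster reasoned that two pi bonds become two sigma bonds in a new ring. It reasoned that the new carbon-oxygen sigma bond would only partly repay the strong carbonyl pi bond. The reaction should therefore run downhill but should release less energy than an all-carbon one.

Unless something else is named, an energy here is an electronic energy at ωB97M-V/def2-TZVP on geometries from B3LYP-D3(BJ)/def2-SVP in the gas phase and a barrier is counted from the separated molecules. The calculation gives the step a barrier of 23.2 kcal/mol at ωB97M-V/def2-TZVP//B3LYP-D3(BJ)/def2-SVP in the gas phase, in electronic energy, above the separated molecules. The blind forecast of 27.5 kcal/mol for the barrier in electronic energy above the separated molecules at ωB97M-V/def2-TZVP//B3LYP-D3(BJ)/def2-SVP in the gas phase was 4.3 kcal/mol too high.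

Zero-point energy is the first correction, and it brings a barrier of 25.2 kcal/mol at ωB97M-V/def2-TZVP//B3LYP-D3(BJ)/def2-SVP in the gas phase, in electronic energy with zero-point energy, above the separated molecules. Enthalpy comes next, with a barrier of 24.2 kcal/mol at ωB97M-V/def2-TZVP//B3LYP-D3(BJ)/def2-SVP in the gas phase, in enthalpy, above the separated molecules. Free energy with harmonic vibrations comes to a barrier of 38.3 kcal/mol at ωB97M-V/def2-TZVP//B3LYP-D3(BJ)/def2-SVP in the gas phase, in free energy (harmonic, 1 atm), above the separated molecules.

The treatment of low modes after Grimme gives each vibration an entropy between that of a harmonic oscillator and that of a free rotor, closer to the rotor the softer the vibration, while zero-point energy and enthalpy stay harmonic. That treatment yields a barrier of 38.8 kcal/mol at ωB97M-V/def2-TZVP//B3LYP-D3(BJ)/def2-SVP in the gas phase, in free energy (low modes after Grimme, 1 atm), above the separated molecules. A change of standard state gives a barrier of 36.4 kcal/mol at ωB97M-V/def2-TZVP//B3LYP-D3(BJ)/def2-SVP in the gas phase, in free energy (harmonic, 1 M), above the separated molecules. With the low modes after Grimme, the same change gives a barrier of 37.0 kcal/mol at ωB97M-V/def2-TZVP//B3LYP-D3(BJ)/def2-SVP in the gas phase, in free energy (low modes after Grimme, 1 M), above the separated molecules.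

The functional and basis set can be varied as well. Level after level on the same structures (the saddle point and the minima on both sides, from B3LYP-D3(BJ)/def2-SVP), the barrier in electronic energy above the separated molecules in the gas phase reads 18.6 kcal/mol at B3LYP-D3(BJ)/def2-SVP, 23.6 kcal/mol at ωB97X-D/6-311+G(d,p), 21.7 kcal/mol at ωB97X-D/def2-SVP, 24.9 kcal/mol at ωB97X-D/def2-TZVP and 23.2 kcal/mol at ωB97M-V/def2-TZVP. Set against B3LYP-D3(BJ)/def2-SVP, ωB97X-D/def2-SVP//B3LYP-D3(BJ)/def2-SVP raises the barrier, counted from the separated molecules, by 3.1 kcal/mol; both barriers are in electronic energy in the gas phase. Likewise, set against B3LYP-D3(BJ)/def2-SVP, ωB97X-D/6-311+G(d,p)//B3LYP-D3(BJ)/def2-SVP raises the barrier, counted from the separated molecules, by 5.0 kcal/mol; both barriers are in electronic energy in the gas phase. In the same way, set against B3LYP-D3(BJ)/def2-SVP, ωB97X-D/def2-TZVP//B3LYP-D3(BJ)/def2-SVP raises the barrier, counted from the separated molecules, by 6.3 kcal/mol; both barriers are in electronic energy in the gas phase.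

The step ends in the ring product. The path has a reaction energy of -26.3 kcal/mol at ωB97M-V/def2-TZVP//B3LYP-D3(BJ)/def2-SVP in the gas phase, in electronic energy, between the minima at the two ends of the path. The same minima also show a reaction energy of -23.7 kcal/mol at B3LYP-D3(BJ)/def2-SVP in the gas phase, in electronic energy, between the minima at the two ends of the path. The separated molecules give a reaction energy of -28.1 kcal/mol at ωB97M-V/def2-TZVP//B3LYP-D3(BJ)/def2-SVP in the gas phase, in electronic energy, between the separate, relaxed molecules of the two sides. The blind forecast of -18.0 kcal/mol for the reaction energy in electronic energy between the separate, relaxed molecules of the two sides at ωB97M-V/def2-TZVP//B3LYP-D3(BJ)/def2-SVP in the gas phase was 10.1 kcal/mol too high.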